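Let us start with what is drawn. The reactant `CC(C)[C:6]1(N)[O:3][O:7]1` is a ring of three atoms: C6 and the two oxygens O3 and O7, which are also bonded to each other. C6 carries two further groups, an isopropyl group and an amino group, so every substituent of this molecule sits on the one carbon of the ring. The product `CC(C)/[C:6](N)=[O+:3]\[O-:7]` is an open chain. C6-O7 breaks, C6-O3 rises to a double bond, and the oxygen-oxygen bond stays. As drawn, O3 ends up with a formal positive charge and O7, now terminal, with a formal negative one. The amino nitrogen remains attached to C6 throughout.

What would one expect from this picture alone? The forecaster reasoned that the electron pair of the breaking bond would go to O7 while a lone pair of O3 would be drawn into the new double bond. It reasoned that the amino group should support the charge developing at C6 along the whole way, and that the isopropyl group should add some help of its own. The forecaster held that cutting a carbon-oxygen single bond with the oxygen-oxygen bond kept intact should still cost real energy. The forecaster thought that the product would lie above the reactant or close to it, so the saddle point was expected to look like the open chain. With a single bond breaking and the electrons reorganising continuously, the forecaster expected no hidden intermediate.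

Now we walk along the path, and we need two conventions on the board. For energies: unless something else is named, an energy here is an electronic energy at B3LYP-D3(BJ)/def2-SVP in the gas phase, and a barrier is counted from the minimum at the reactant end of the path. For the bonds: the bond orders are of Wiberg's kind, in the IAO basis.

We keep our eyes on the distance between the ring carbon and the departing oxygen. At the reactant end the calculation gives this: 1% into the stretch of the path in which the bonds change, the electronic energy at B3LYP-D3(BJ)/def2-SVP in the gas phase stands at 4.1 kcal/mol above the minimum at the reactant end of the path; C6-O7 is 1.44 Å long (bond order 0.82).

Next we look at the same distance further on, where the ring of three atoms has been pulled open. In the calculation, 76% into that stretch the energy stands at 25.2 kcal/mol; C6-O7 is 1.95 Å long (bond order 0.32).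

Where on this stretch does the saddle point sit? The calculation says that the transition state comes at 98% of the stretch of the path in which the bonds change. On its position: the blind forecast that the transition state would be late holds: judged by how far the bond changes have come, the transition state is late.

How many stages does the path have? On that: the forecast that the path would run in one stage holds: the path has a single stage.

How high is the climb? The calculation gives a barrier of 26.6 kcal/mol in electronic energy above the minimum at the reactant end of the path at B3LYP-D3(BJ)/def2-SVP in the gas phase. On the same geometries the second method gives a barrier of 27.9 kcal/mol in electronic energy above the minimum at the reactant end of the path at ωB97M-V/def2-TZVP//B3LYP-D3(BJ)/def2-SVP in the gas phase. On the height, the blind forecast of 22.0 kcal/mol for the barrier in electronic energy above the minimum at the reactant end of the path at B3LYP-D3(BJ)/def2-SVP in the gas phase came out 4.6 kcal/mol too low.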